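`FC(F)(F)[C@@H:4]([CH2:5][CH:2]=[CH2:7])[C:9](C(F)(F)F)=[CH2:1]`

A: Start with the ring of six atoms in which the bonds change: C1, C9, C4, C5, C2 and C7, in that order around, with C7 and C1 as the pair still unbonded in the reactant. The step as drawn is `FC(F)(F)[C@@H:4]([CH2:5][CH:2]=[CH2:7])[C:9](C(F)(F)F)=[CH2:1]>>FC(F)(F)/[CH:4]=[C:9](/C(F)(F)F)[CH2:1][CH2:7][CH:2]=[CH2:5]`.

B: Read the left side for me. What is joined to what?

A: C4 is a stereocentre carrying a hydrogen and a trifluoromethyl group. C9 carries the second trifluoromethyl group and its double bond to the methylene end C1. C5 is a methylene group on C4, and C2 holds the double bond to the methylene end C7.

B: And which bonds change on the way to the right side?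

A: C7-C1 forms and C5-C4 breaks. C9-C1 drops to a single bond, C7-C2 drops to a single bond, C4-C9 rises to a double bond and C2-C5 rises to a double bond. Both trifluoromethyl groups stand on the double bond C4-C9 in the product, C1 and C7 are two methylene groups joining C9 to C2, and C5 is the methylene end of a terminal double bond.

A: The step drawn here, read from left to right, is a Cope rearrangement.

B: What are the terms for the numbers?

A: What follows is electronic energy at B3LYP-D3(BJ)/def2-SVP in the gas phase, with each barrier counted from the minimum at the reactant end of the path, wherever nothing else is named. The bond orders are of Wiberg's kind, in the IAO basis.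

B: Take C7-C1 and C5-C4. Where do they stand on the way up?

A: In the calculation, once 27% of the stretch of the path in which the bonds change lies behind, the electronic energy at B3LYP-D3(BJ)/def2-SVP in the gas phase has come to 29.9 kcal/mol above the minimum at the reactant end of the path; C7-C1 measures 2.41 Å (bond order 0.14), C5-C4 measures 1.94 Å (0.72).

B: Where does the transition state lie?

A: The transition state comes at 52% of the stretch of the path in which the bonds change. At the transition state the two forming and breaking bonds stand, on average, at 51% of their change in bond order; under 40% counts as early and over 60% as late, so it is central; the per cent of the stretch measures something else, the place on the way. In the optimised structure of the transition state, the six ring atoms form a boat, lying roughly as in the boat form of cyclohexane.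

B: How high is it?

A: The calculation gives a barrier of 37.5 kcal/mol above the minimum at the reactant end of the path, in electronic energy at B3LYP-D3(BJ)/def2-SVP in the gas phase. Beside it stands a barrier of 44.0 kcal/mol above the minimum at the reactant end of the path, in electronic energy at ωB97M-V/def2-TZVP//B3LYP-D3(BJ)/def2-SVP in the gas phase. The path runs in one stage.

B: Where do C7-C1 and C5-C4 stand on the way down from there?

A: Next, once 76% of the stretch of the path in which the bonds change lies behind, the electronic energy at B3LYP-D3(BJ)/def2-SVP in the gas phase has come to 29.5 kcal/mol above the minimum at the reactant end of the path; C7-C1 measures 1.87 Å (bond order 0.77), C5-C4 measures 2.45 Å (0.13). The point at 76% of that stretch is not the path's end: its energy stands 28.1 kcal/mol above the minimum at the product end of the path. The step has a reaction energy of 1.4 kcal/mol between the minima at the two ends of the path, in electronic energy at B3LYP-D3(BJ)/def2-SVP in the gas phase.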